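I start with the ring in which the bonds change: at the transition state of `C/[N+:3]([O-:1])=[CH:8]/c1ccccc1Cl.C[C:2]1=[CH:5]C1>>C[N:3]1[O:1][C@@H:5]2C[C@:2]2(C)[C@H:8]1c1ccccc1Cl`, the reacting atoms O1, N3, C8, C2 and C5 form a ring of five. The step drawn here, read from left to right, is a 1,3-dipolar cycloaddition of a nitrone to an alkene. The ring that holds the reacting double bond sits under the dipole's middle atom, and the group on that ring's reacting carbon points away from that atom.

Now I read the drawn structures. In the left-hand nitrogen compound, N3 carries a formal positive charge and O1 a formal negative one. C8 holds the chlorinated benzene ring. In the small ring, C2 holds the methyl group and C5 a hydrogen. C8-C2 forms. O1-C5 forms. C8-N3 drops to a single bond. C2-C5 drops to a single bond. The three-membered ring stays in the product. That settles the structures.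

I fix the geometry next. The saddle point and the minima on both sides were optimised at B3LYP-D3(BJ)/def2-SVP, in the gas phase. Every other level here is a single point on those structures. So I have questions. How high is the barrier at the geometry's own level? What do the other levels give? What is the reaction energy at each? How far does each barrier stand from the geometry's own value?

I take the barriers now. Unless something else is named, barriers are counted from the separated molecules and given in electronic energy, in the gas phase, at B3LYP-D3(BJ)/def2-SVP. The geometry's own level gives a barrier of 5.9 kcal/mol above the separated molecules, in electronic energy at B3LYP-D3(BJ)/def2-SVP in the gas phase. I keep the same family of levels and change the basis set, and the calculation has a barrier of 6.8 kcal/mol above the separated molecules, in electronic energy at B3LYP-D3(BJ)/6-31G(d)//B3LYP-D3(BJ)/def2-SVP in the gas phase. I take the next level and write down a barrier of 11.8 kcal/mol above the separated molecules, in electronic energy at ωB97X-D/6-311+G(d,p)//B3LYP-D3(BJ)/def2-SVP in the gas phase. The remaining level comes to a barrier of 14.0 kcal/mol above the separated molecules, in electronic energy at ωB97X-D/def2-TZVP//B3LYP-D3(BJ)/def2-SVP in the gas phase.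

Now the two ends of the step. I begin at the geometry's own level with a -46.4 kcal/mol reaction energy between the separate, relaxed molecules of the two sides, in electronic energy at B3LYP-D3(BJ)/def2-SVP in the gas phase. The same order of levels continues with a -47.3 kcal/mol reaction energy between the separate, relaxed molecules of the two sides, in electronic energy at B3LYP-D3(BJ)/6-31G(d)//B3LYP-D3(BJ)/def2-SVP in the gas phase. Then I note a -50.2 kcal/mol reaction energy between the separate, relaxed molecules of the two sides, in electronic energy at ωB97X-D/6-311+G(d,p)//B3LYP-D3(BJ)/def2-SVP in the gas phase. I finish this list with a -48.2 kcal/mol reaction energy between the separate, relaxed molecules of the two sides, in electronic energy at ωB97X-D/def2-TZVP//B3LYP-D3(BJ)/def2-SVP in the gas phase.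

That leaves the distance of each barrier from the geometry's own value, and I keep the same order. Going from B3LYP-D3(BJ)/def2-SVP to B3LYP-D3(BJ)/6-31G(d)//B3LYP-D3(BJ)/def2-SVP, in electronic energy in the gas phase, moves the barrier, counted from the separated molecules, by 0.9 kcal/mol: the two values count as about the same. Next, going from B3LYP-D3(BJ)/def2-SVP to ωB97X-D/6-311+G(d,p)//B3LYP-D3(BJ)/def2-SVP, in electronic energy in the gas phase, raises the barrier, counted from the separated molecules, by 5.9 kcal/mol. Then, going from B3LYP-D3(BJ)/def2-SVP to ωB97X-D/def2-TZVP//B3LYP-D3(BJ)/def2-SVP, in electronic energy in the gas phase, raises the barrier, counted from the separated molecules, by 8.1 kcal/mol.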